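Notes on this step, for later use. Reaction as drawn: `O=C1C=C(SC[CH:6]=[CH2:4])C(=O)C=C1N[C@H]1CC[C@H](O)CC1.Fc1ccc([C:7]#[N+:1][O-:3])cc1>>O=C1C=C(SC[C@H:6]2[CH2:4][C:7](c3ccc(F)cc3)=[N:1][O:3]2)C(=O)C=C1N[C@H]1CC[C@H](O)CC1`.

Two bonds have to form, C4-C7 and C6-O3, and nothing is drawn as breaking. C4-C6 drops to a single bond. C7-N1 is drawn triple in the reactant and double in the product. N1-O3 is drawn single on both sides, with formal charges on N1 and O3 in the reactant and none in the product. The drawing shows a cycloaddition of a nitrile oxide to a terminal alkene.

Who is who: the substrate carries the C4-C6 unit, and the fluorophenyl nitrile oxide carries C7, N1 and O3. C4 is a bare terminal methylene. C6 has one hydrogen and a methylene group, which links through sulfur to the ring with the two carbonyl groups. That ring also has an amino link to the hydroxycyclohexyl ring. C7 carries the fluorophenyl ring. The drawing pairs C7 with the terminal carbon C4 and O3 with the substituted carbon C6. The product has a new five-membered ring with one oxygen and one nitrogen side by side, and C6 is a stereocentre in the product as drawn.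

Open points to work through: the geometry at the saddle point, the electron flow between the partners, the height of the climb and the energy of the product. The coordinates and energies stem from OrbMol v2 (a neural network potential). The potential approximates ωB97M-V/def2-TZVPD. Geometries and energies both include a correction from a small network taught on related steps at the potential's target DFT level.

How long are the two new bonds at the transition state? The computed structure shows C4-C7 measuring 2.18 Å and C6-O3 at 2.27 Å at the saddle. For comparison, the product side has a C4-C7 separation of 1.51 Å at the product end and C6-O3 measuring 1.45 Å in the path's last minimum.

Note for later: GFN2-xTB yielded both the charges and the Wiberg bond orders. So how far have the bonds changed in this picture? The new bonds show a C4-C7 bond order of 0.27 in the transition structure and a C6-O3 bond order of 0.18. Beside them stand a C4-C6 bond order of 1.68, a C7-N1 bond order of 2.05 and an N1-O3 bond order of 1.39.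

Which partner gives electrons to which? The substrate has given up electron density at the saddle point, and the fluorophenyl nitrile oxide has taken up electron density at the transition state.

Now the energy. Gas-phase electronic energy is meant, measured from the two partners' complex. How high is the climb? The calculation returns a barrier of 16.9 kcal/mol. The step closes with an energy of reaction of -47.7 kcal/mol between the minima at either end. A single arrangement and conformer of the partners was followed, and a lower one is not ruled out.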